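How do these two molecules become one ring, from start to finish?

Begin at the reactant end of the path, with the two molecules as drawn, `C=C/[CH:2]=[N+:6](/C)[CH2-:7]` and `CC(C)[C:1]#[CH:4]`. The reaction as drawn is `C=C/[CH:2]=[N+:6](/C)[CH2-:7].CC(C)[C:1]#[CH:4]>>C=C[C@H:2]1[N:6](C)[CH2:7][CH:4]=[C:1]1C(C)C`.

The step drawn here, read from left to right, is a 1,3-dipolar cycloaddition of an azomethine ylide to an alkyne.

Take the ylide. C2 carries a vinyl group and one hydrogen, and it is drawn doubly bonded to N6. N6 bears a methyl group and a positive formal charge. N6 is also joined to C7, a methylene end with a negative formal charge. Now take the alkyne. C1 carries an isopropyl group, C4 carries one hydrogen, and the two are joined by a triple bond.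

Compare the right-hand side. The product holds a ring of five atoms: C2, N6, C7, C4 and C1. Two bonds form to close it, C2-C1 and C7-C4. Each of them joins carbon to carbon. C2-N6 drops to a single bond, and C1-C4, triple on the left, is drawn double on the right. The formal charges are gone, and N6 is a neutral ring nitrogen that keeps its methyl group. The vinyl group stays on C2, which now holds four different attachments, and the isopropyl group stays on C1. C4 keeps its hydrogen, and C7 keeps its two hydrogens, now as a ring methylene between N6 and C4.

The numbers need their terms. Here the level is B3LYP-D3(BJ)/def2-SVP in the gas phase, energies are told in electronic energy and a barrier is measured from the complex of the two partners, save where something else is named. The bond orders are of Wiberg's kind, in the IAO basis.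

Where does the transition state lie? The transition state comes at 25% of the stretch of the path in which the bonds change.

How high is the barrier? The calculation finds a barrier that comes to 5.7 kcal/mol in electronic energy above the complex of the two partners at B3LYP-D3(BJ)/def2-SVP in the gas phase. Beside it stands a barrier that comes to 7.1 kcal/mol in electronic energy above the complex of the two partners at ωB97M-V/def2-TZVP//B3LYP-D3(BJ)/def2-SVP in the gas phase.

How far have the two forming bonds changed at that point? The two forming bonds have made 21% of their change in bond order at the transition state, on average: by that measure (under 40% early, over 60% late) it is early; where it lies on the way, in per cent of the stretch, is another measure.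

The path has a single stage.

At the transition state, the atoms to look at are C2 and C1, then C7 and C4. At 25% of the stretch of the path in which the bonds change, the electronic energy at B3LYP-D3(BJ)/def2-SVP in the gas phase is 5.7 kcal/mol above the complex of the two partners, with C2-C1 at 2.67 Å (bond order 0.16), C7-C4 at 2.30 Å (0.28).

Turn to the same two bonds, C2-C1 and C7-C4, once more. At 97% of that stretch the energy is -53.3 kcal/mol, with C2-C1 at 1.67 Å (bond order 0.89), C7-C4 at 1.54 Å (0.99).

The path goes on beyond the point at 97% of that stretch: the energy there is still 17.2 kcal/mol above the minimum at the product end of the path. The step carries a reaction energy of -70.5 kcal/mol in electronic energy between the minima at the two ends of the path at B3LYP-D3(BJ)/def2-SVP in the gas phase.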